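The bonds to make and the bonds to break can be named from the atom labels of the reaction as drawn: `C[N-:7][N+:1]#[C:8]c1ccc(F)cc1.CO[C:2]#[CH:4]>>CO[c:2]1[c:8](-c2ccc(F)cc2)[n:1][n:7](C)[cH:4]1`. As drawn, from left to right, this step is a 1,3-dipolar cycloaddition of a nitrile imine to an alkyne.

Two molecules stand on the left. The first, `C[N-:7][N+:1]#[C:8]c1ccc(F)cc1`, is the nitrile imine, a chain of three atoms running C8, N1, N7. N1 carries the formal positive charge and N7 the formal negative charge. The second, `[CH:4]#[C:2]OC`, is the alkyne, whose two reacting carbons are C2 and C4. One molecule stands on the right, `COc1cn(C)nc1-c1ccc(F)cc1`, a pyrazole that holds every atom of both partners. Its five-membered ring is built from three atoms of the nitrile imine and two of the alkyne, and it is drawn with neither formal charge.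

Two bonds are new on the product side: C8-C2 and N7-C4. No bond is gone as drawn. C8-N1 is a triple bond on the left and a ring bond on the right, and C2-C4 makes the same change in the alkyne. At C8 sits a para-fluorophenyl group, and at N7 a methyl group. C2 carries a methoxy group through its oxygen, and C4 carries one hydrogen. The orientation as drawn joins the carbon with the methoxy group to the carbon with the aryl ring, and the carbon with the hydrogen to the nitrogen with the methyl group.

Reaction energies are differences between the separate, relaxed molecules of the two sides; one set of geometries, optimised at B3LYP-D3(BJ)/def2-SVP, serves both levels; electronic energies in the gas phase are used throughout. For this step the calculation gives a reaction energy of -113.9 kcal/mol at M06-2X/def2-TZVP and of -118.0 kcal/mol at ωB97M-V/def2-TZVP; the shift is -4.1 kcal/mol. Within the class, over 384 counted steps, the shift has a median of -4.0 kcal/mol, eight of ten from -5.1 kcal/mol to -3.1 kcal/mol; among those counted, this step lies inside that span. As to a further step of the class, the estimate of the reaction energy at ωB97M-V/def2-TZVP is the value at M06-2X/def2-TZVP less 4.0 kcal/mol, allowing 1.1 kcal/mol, as far as that span reaches from the median; that margin is on the change of level alone. On this step: -113.9 kcal/mol less 4.0 kcal/mol gives -117.9 kcal/mol; the value computed at ωB97M-V/def2-TZVP is -118.0 kcal/mol, a gap of 0.1 kcal/mol, inside the margin.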